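The drawing is where I would start: `O=C(C(F)(F)F)[C:2]1=[CH:9][CH:1]=[CH:6][C@H:4]1[SiH3:7]>>O=C(C(F)(F)F)[C:2]1=[CH:4][C@H:6]([SiH3:7])[CH:1]=[CH:9]1`. Si7, a silyl group, sits on C4, the one saturated carbon of the five-membered ring. C4 has two ring neighbours, C2 and C6. C2 carries the trifluoroacetyl group, and C6 carries a hydrogen. So the acyl group stands right beside the carbon that gives up silicon. Comparing the two sides, Si7-C6 forms and Si7-C4 breaks. Around the ring, C4-C2 rises to a double bond, C1-C9 rises to a double bond, C6-C1 drops to a single bond and C9-C2 drops to a single bond. As drawn, from left to right, this step is a [1,5]-sigmatropic shift of a silyl group around a cyclopentadiene ring.

The forecaster pictured silicon bridging C4 and C6 at once over the edge of the ring. It reasoned that Si7-C4 and Si7-C6 would be two halves of one motion, so it expected the two bonds to change together. The forecaster judged that reactant and product should differ little in stability, so it expected the transition state near the middle of the path. It concluded that no intermediate should appear on the way, and it expected one smooth stage. The forecaster reasoned that the ring carbons should carry negative charge at the transition state, and it thought the trifluoroacetyl group on C2 should stabilise that charge and lower the barrier.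

Now for the calculation. For what comes next, energies are given in electronic energy at B3LYP-D3(BJ)/def2-SVP in the gas phase, unless something else is named, and a barrier is counted from the minimum at the reactant end of the path. Likewise, by bond order is meant the Wiberg bond order in the IAO basis, by charge the IAO charge.

Where does the transition state lie? The transition state comes at 42% of the stretch of the path in which the bonds change. The blind forecast that the transition state would be central holds: the two forming and breaking bonds have made 51% of their change in bond order at the transition state, on average: by that measure (under 40% early, over 60% late) it is central; where it lies on the way, in per cent of the stretch, is another measure.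

Where does each silicon-carbon bond reach half of its change? Si7-C6 reaches half of its change at 42% of the stretch of the path in which the bonds change, and Si7-C4 reaches half of its change at 41% of that stretch. As to the sequence, the blind forecast that the two bonds would change together along the path is left without a verdict here.

How high is the barrier? The calculation gives a barrier of 9.5 kcal/mol in electronic energy above the minimum at the reactant end of the path at ωB97M-V/def2-TZVP//B3LYP-D3(BJ)/def2-SVP in the gas phase. The path itself shows a barrier of 11.8 kcal/mol in electronic energy above the minimum at the reactant end of the path at B3LYP-D3(BJ)/def2-SVP in the gas phase. The blind forecast of 12.0 kcal/mol for the barrier in electronic energy above the minimum at the reactant end of the path at B3LYP-D3(BJ)/def2-SVP in the gas phase came out 0.2 kcal/mol too high, which counts as a hit. The blind forecast that the path would run in one stage holds: the path runs in one stage.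

The next atom to watch is Si7, between C4 and C6: 49% into the stretch of the path in which the bonds change, the electronic energy at B3LYP-D3(BJ)/def2-SVP in the gas phase stands at 11.0 kcal/mol above the minimum at the reactant end of the path; Si7-C6 is 2.10 Å long (bond order 0.53), Si7-C4 is 2.25 Å long (0.29). Then, for the same two bonds, 98% into that stretch the energy stands at 3.1 kcal/mol; Si7-C6 is 1.96 Å long (bond order 0.74), Si7-C4 is 2.60 Å long (0.07). At 98% of that stretch the path is not yet at its end: the energy there lies 2.4 kcal/mol above the minimum at the product end of the path. The step comes with a 0.7 kcal/mol reaction energy in electronic energy between the minima at the two ends of the path at B3LYP-D3(BJ)/def2-SVP in the gas phase.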